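Two bonds have to break in `CO[C:1]1=[C:7](c2ccccn2)[C@H:8]2CC[C@@H:4]1[C:5]2=[O:9]>>CO[C:1]1=[CH:4]CC[CH:8]=[C:7]1c1ccccn1.[C-:5]#[O+:9]`: C8-C5 and C4-C5, the two links that hold the carbonyl carbon C5 in its bridge. No bond forms as drawn. The drawn structures also require that C8-C7 and C1-C4 rise to double bonds, that C5-O9 rises to a triple bond and that C7-C1 drops to a single bond. As drawn, from left to right, this step is a cheletropic loss of carbon monoxide from a cyclic ketone to a diene.

What has to be known before anyone quotes a barrier for this step? How high is the saddle point, in which kind of energy, and counted from where? Each of these needs an answer of its own. Energies are given in electronic energy at ωB97M-V/def2-TZVP//B3LYP-D3(BJ)/def2-SVP in the gas phase, unless something else is named, and a barrier is counted from the reactant at its lowest located minimum.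

The count begins with the bare electronic energy, where the calculation finds a barrier in electronic energy above the reactant at its lowest located minimum at ωB97M-V/def2-TZVP//B3LYP-D3(BJ)/def2-SVP in the gas phase that comes to 39.5 kcal/mol. Is that the number to carry away? What happens once zero-point energy enters? With that term in place, the step has a barrier in electronic energy with zero-point energy above the reactant at its lowest located minimum at ωB97M-V/def2-TZVP//B3LYP-D3(BJ)/def2-SVP in the gas phase that comes to 36.9 kcal/mol. And the enthalpy? Here the step shows a barrier in enthalpy above the reactant at its lowest located minimum at ωB97M-V/def2-TZVP//B3LYP-D3(BJ)/def2-SVP in the gas phase that comes to 37.3 kcal/mol.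

Free energy is the next thing to ask for. In the harmonic treatment the saddle point stands at a barrier in free energy (harmonic, 1 atm) above the reactant at its lowest located minimum at ωB97M-V/def2-TZVP//B3LYP-D3(BJ)/def2-SVP in the gas phase that comes to 36.1 kcal/mol. What do the low modes do to that? Treated after Grimme, they give a barrier in free energy (low modes after Grimme, 1 atm) above the reactant at its lowest located minimum at ωB97M-V/def2-TZVP//B3LYP-D3(BJ)/def2-SVP in the gas phase that comes to 36.4 kcal/mol.

A sceptic still wants the reference state named. The standard state is the reference concentration or pressure to which every species in a free energy is referred. What does the other standard state give? The harmonic treatment there brings a barrier in free energy (harmonic, 1 M) above the reactant at its lowest located minimum at ωB97M-V/def2-TZVP//B3LYP-D3(BJ)/def2-SVP in the gas phase that comes to 36.1 kcal/mol. The low-mode treatment brings a barrier in free energy (low modes after Grimme, 1 M) above the reactant at its lowest located minimum at ωB97M-V/def2-TZVP//B3LYP-D3(BJ)/def2-SVP in the gas phase that comes to 36.4 kcal/mol.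

From where is all this counted? The reactant end holds one molecule, and the path has a minimum of its own at that end. Back in electronic energy, the step has a barrier in electronic energy above the minimum at the reactant end of the path at ωB97M-V/def2-TZVP//B3LYP-D3(BJ)/def2-SVP in the gas phase that comes to 39.5 kcal/mol.

Where does the step lead? The path ends on a 7.4 kcal/mol reaction energy in electronic energy between the minima at the two ends of the path at ωB97M-V/def2-TZVP//B3LYP-D3(BJ)/def2-SVP in the gas phase. The calculation also reports a 10.2 kcal/mol reaction energy in electronic energy between the minima at the two ends of the path at B3LYP-D3(BJ)/def2-SVP in the gas phase.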